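At the reactant end of the path, before any bond has started to change, there is a single molecule, and the step as drawn runs `C[C:9]1=[C:8](c2cccc(F)c2)[CH2:1][S:6](=O)(=O)[CH2:7]1>>C[C:9]([C:8](c1cccc(F)c1)=[CH2:1])=[CH2:7].O=[S:6]=O`. As drawn, from left to right, this step is a cheletropic loss of sulfur dioxide from a 3-sulfolene to a diene.

What is the starting molecule? It is `C[C:9]1=[C:8](c2cccc(F)c2)[CH2:1][S:6](=O)(=O)[CH2:7]1`, built around a ring of five atoms. Going round, the ring runs S6, C1, C8, C9, C7, and C7 is joined back to S6. S6 carries two oxygen atoms outside the ring, each by a double bond. C8 and C9 share the one double bond between carbons in this ring. C1 and C7 are methylene carbons, and each stands between S6 and one end of that double bond.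

What stands at the other end of the path? Two molecules: the diene `[CH2:7]=[C:9](C)[C:8](=[CH2:1])c1cccc(F)c1` and sulfur dioxide `O=[S:6]=O`. The ring of five is gone. The four carbons C1, C8, C9 and C7 now make an open chain, and S6 leaves with both of its oxygen atoms.

Which bonds break? Two of them: C1-S6 and C7-S6. These are the only two bonds that join S6 to carbon, and S6 ends with no carbon attached.

Does a new bond form between atoms that were apart? None does. Every link in the carbon chain of the diene is already present in the ring, and no hydrogen changes its carbon. What changes along the chain is bond order. C1-C8 rises to a double bond, C9-C7 rises to a double bond, and C8-C9 drops to a single bond. One double bond in the middle of the chain gives way to two at its ends.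

What do the reacting atoms bear? C1 and C7 carry two hydrogens each and no other group, and they become the methylene ends of the diene. C8 bears a phenyl ring, with a fluorine at a meta position to the carbon attached to C8. C9 bears a methyl group. So the two bonds that break differ as drawn: C1-S6 has the carbon with the phenyl ring as the next atom along, and C7-S6 has the carbon with the methyl group.

At B3LYP-D3(BJ)/def2-SVP in the gas phase: electronic energies, counted from the minimum at the reactant end of the path; a bond's progress is the share made of its change in Wiberg bond order between the path's two ends. 20.6 kcal/mol is the barrier, +1.7 kcal/mol the reaction energy. At the saddle point C1-S6 measures 2.42 Å (bond order 0.30) and C7-S6 measures 2.17 Å (bond order 0.43). There the two breaking bonds have come 54% of their way on the mean; in its class, 408 steps computed alike, the median is 54% and eight of ten lie between 50% and 58%: this step lies inside that span. Up to a reaction energy of +1.1 kcal/mol, their median, these steps make up the half with the lower reaction energies, with saddle points at a median of 54%; the other half at 55%: within a point of each other: in this class the two halves do not part; this step is of the half with the higher reaction energies. From class to class: of the 87 classes computed alike, the third whose median reaction energies are the most downhill (-107.9 kcal/mol to -31.5 kcal/mol) has its classes' saddle points at a median of 27%, the middle third 39%, the third at the uphill end (-9.5 kcal/mol to +39.7 kcal/mol) 51%; this step's class, at +1.1 kcal/mol, is of the last third; for related steps textbooks know this direction, the more downhill the earlier the saddle point, as the Hammond postulate. A next step of this step's class has 4 points to allow for around the class's median: eight of ten or more of its steps keep within that. The def2-SVP basis is too small for the bonds of oxidised sulfur. This step's barrier is better taken from ωB97M-V/def2-TZVP, which on the same geometries gives 35.0 kcal/mol. For steps of this kind ωB97M-V/def2-TZVP puts the reaction energy about 13 kcal/mol higher than B3LYP-D3(BJ)/def2-SVP does, which would make it about +15 kcal/mol for this step. At ωB97M-V/def2-TZVP the median reaction energy for this step's class would be about +14 kcal/mol in place of +1.1 kcal/mol.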